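`O[C@@H:1]1[CH2:3][N:9]=[CH:2][O:6][CH2:5]1`

Let us put the bonds on the board, by label. C1-C3 breaks, and C5-O6 breaks. Those are the only two bonds that the ring of `O[C@@H:1]1[CH2:3][N:9]=[CH:2][O:6][CH2:5]1` gives up, and with both of them gone the molecule falls into two fragments, `O[CH:1]=[CH2:5]` and `[N:9]([CH:2]=[O:6])=[CH2:3]`.

Now we follow what is left in each fragment. C1 carries the hydroxyl group and keeps its link to C5; C1-C5 rises to a double bond. On the other side, O6 stays attached to C2; O6-C2 rises to a double bond. In the reactant the nitrogen N9 holds its double bond toward C2; C2-N9 drops to a single bond. The methylene carbon C3, freed from C1, remains on the nitrogen; N9-C3 rises to a double bond. We count six bonds that change, among six atoms: C1, C3, N9, C2, O6 and C5. At the saddle point these reacting atoms form a ring of six.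

We now need an energy, and with it a convention: the level is B3LYP-D3(BJ)/def2-SVP in the gas phase and the energies are given in electronic energy, unless something else is named; a barrier is counted from the minimum at the reactant end of the path. The saddle point and the minima on either side of it were optimised at that level, and every other level is a single point on those same structures.

What is open, then? How much does the barrier move when we leave the level of the geometry for another one? Which way does each change go? And how high is the barrier at each of the three levels?

We take the shifts in the order of the names on the board, beginning with the change that keeps the basis set. The calculation gives that, in electronic energy in the gas phase, the change from B3LYP-D3(BJ)/def2-SVP to B3LYP/def2-SVP//B3LYP-D3(BJ)/def2-SVP moves the barrier, counted from the minimum at the reactant end of the path, by 0.7 kcal/mol, which counts as about the same.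

Then we turn to the third level. Here the calculation gives that, in electronic energy in the gas phase, the change from B3LYP-D3(BJ)/def2-SVP to M06-2X/def2-TZVP//B3LYP-D3(BJ)/def2-SVP raises the barrier, counted from the minimum at the reactant end of the path, by 6.7 kcal/mol.

Now we write the barriers themselves next to one another, in the same order of levels. The calculation gives that, with the saddle point and the minima on both sides kept as optimised at B3LYP-D3(BJ)/def2-SVP, the barrier in electronic energy above the minimum at the reactant end of the path in the gas phase comes to 48.4 kcal/mol at B3LYP-D3(BJ)/def2-SVP, 49.1 kcal/mol at B3LYP/def2-SVP and 55.0 kcal/mol at M06-2X/def2-TZVP.

The reaction energies get a corner of the board to themselves. For the geometry's own level the calculation gives a reaction energy in electronic energy between the minima at the two ends of the path at B3LYP-D3(BJ)/def2-SVP in the gas phase that comes to 21.3 kcal/mol. Next to it we write a reaction energy in electronic energy between the minima at the two ends of the path at B3LYP/def2-SVP//B3LYP-D3(BJ)/def2-SVP in the gas phase that comes to 19.2 kcal/mol. The third entry in that corner is a reaction energy in electronic energy between the minima at the two ends of the path at M06-2X/def2-TZVP//B3LYP-D3(BJ)/def2-SVP in the gas phase that comes to 27.0 kcal/mol.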